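What happens in `O=[C:1]1[CH2:5][C@@:6](c2cccc(Cl)c2)(C(F)(F)F)[O:2]1>>O=[C:1]=[CH2:5].FC(F)(F)[C:6](c1cccc(Cl)c1)=[O:2]` to the bonds C5-C6 and O2-C1, which have to break, and to C5-C1 and C6-O2, which have to become double bonds?

As drawn, from left to right, this step is a [2+2] cycloreversion of a beta-lactone to a ketene and a carbonyl compound.

On the left stands `O=[C:1]1[CH2:5][C@@:6](c2cccc(Cl)c2)(C(F)(F)F)[O:2]1`, a four-membered lactone with the ring atoms C1, C5, C6 and O2. C1 is the lactone's carbonyl carbon, C5 the ring methylene and O2 the ring oxygen. C6 is bonded to C5 and O2 and bears a trifluoromethyl group and a phenyl ring with a chlorine meta to the point of attachment. C6 is a stereocentre as drawn. Two bonds break, C5-C6 and O2-C1, and they are opposite edges of the ring. No bond appears between atoms that were unbonded in the lactone. C5-C1 rises to a double bond, and C6-O2 rises to a double bond. On the right the fragment with C1 and C5 is the ketene `[CH2:5]=[C:1]=O`, in which C1 carries two adjacent double bonds, one to C5 and one to its carbonyl oxygen, and C5 is a methylene end. The fragment with C6 and O2 is the ketone `[O:2]=[C:6](c1cccc(Cl)c1)C(F)(F)F`, in which C6 is the carbonyl carbon and O2 the carbonyl oxygen. C6 has three neighbours in this ketone and is a stereocentre no longer. Neither side carries a formal charge.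

Throughout this class one molecule becomes two; for both reaction energies the reactant side's energy is taken off the product side's: a difference between the separate, relaxed molecules of the two sides; everything here is at B3LYP-D3(BJ)/def2-SVP in the gas phase, the geometries and harmonic frequencies too. For this step the calculation gives a reaction energy of 31.0 kcal/mol in electronic energy and of 26.4 kcal/mol with zero-point energy: its correction is -4.6 kcal/mol. Zero-point energy is what vibrations hold even at absolute zero; one molecule ends as two, so some vibrations have turned into free motion, and the product side holds less zero-point energy. Across all classes, over 8,144 computed steps in which one molecule becomes two (none larger than 24 non-hydrogen atoms), -3.8 kcal/mol is the median correction, and from -5.0 kcal/mol to -2.4 kcal/mol lie four in five; where no class is known, take 3.8 kcal/mol off the electronic reaction energy and keep a margin of 1.4 kcal/mol. For the 167 steps counted in this class alone the correction has a median of -5.1 kcal/mol and spans -5.8 kcal/mol to -4.6 kcal/mol in four cases of five; this step's own correction lies at the upper end of that range. With the class known, take 5.1 kcal/mol off a further step's electronic reaction energy to get the one with zero-point energy, with a margin of 0.7 kcal/mol (how far that range reaches from its median); it is the correction's spread that the margin measures: how accurate the reaction energy is at this level is another matter. For this step the coarser estimate is 27.2 kcal/mol, the computed value 26.4 kcal/mol: 0.8 kcal/mol away, inside the coarser rule's margin of 1.4 kcal/mol. The class's rule, worked likewise: 31.0 kcal/mol less 5.1 kcal/mol gives 25.9 kcal/mol, 0.5 kcal/mol from the computed 26.4 kcal/mol, inside the class's margin of 0.7 kcal/mol; of the two the class's rule lands nearer.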